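Question: for the reaction `O[CH:8]([OH:2])[CH3:5].O=[C:7]=[NH:1]>>O[CH:8]=[O:2].O=[C:7]([NH2:1])[CH3:5]`, what does a forecast made from the structures alone say about the barrier, the changing bonds and the position of the transition state, and what does the calculation give?

The forecaster pictured a group transfer through a ring of six reacting atoms. It reasoned that the methyl group would be the difficult passenger. To the forecaster a methyl group had no lone pair and no pi system that could support a bridging arrangement. It therefore expected the methyl carbon to sit between its old and its new carbon partner with two long, weak partial bonds. The forecaster judged the hydrogen transfer from oxygen to nitrogen to be the easy part of the step, and it expected the hydrogen to stand stretched away from its oxygen. It reasoned that the carbon-carbon reorganisation would govern the energy, so the barrier should be high. The forecaster argued that bond making and bond breaking at the methyl carbon would be balanced and that the hydrogen would be part of the distance across, so it expected a central transition state.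

Now the structures themselves. The reactants are `[CH3:5][CH:8](O)[OH:2]` and `[NH:1]=[C:7]=O`, the products `[O:2]=[CH:8]O` and `[CH3:5][C:7]([NH2:1])=O`. Between the two sides C5-C7 forms and H2-N1 forms. C8-C5 breaks and O2-H2 breaks. In the reactant C8-O2 is drawn single, and in the product C8-O2 rises to a double bond. N1-C7 drops to a single bond. The atoms C5, C7, N1, H2, O2 and C8 make up the ring of six.

The geometry comes next. At the saddle point the calculation gives 2.14 Å for C5-C7 and 1.29 Å for H2-N1 and 2.08 Å for C8-C5 and 1.18 Å for O2-H2 at the transition state.

A word on definitions is needed here: by bond order is meant the Wiberg bond order in the IAO basis, by charge the IAO charge, at B3LYP-D3(BJ)/def2-SVP on the data set's geometries. The calculation gives C5-C7 with a bond order of 0.35 at the transition state and C8-C5 with a bond order of 0.47. For the hydrogen it gives H2-N1 with a bond order of 0.43 and O2-H2 with a bond order of 0.44. The two bonds that only change their order appear as C8-O2 with a bond order of 1.34 and N1-C7 with a bond order of 1.57. On the share of change at the methyl carbon: C5-C7 has made 36% of its change in bond order, and C8-C5 has made 53% of its change in bond order. On the share of change at the hydrogen: H2-N1 has made 47% of its change in bond order, and O2-H2 has made 48% of its change in bond order. Over the whole ring, on average the four forming and breaking bonds stand at 46% of their change in bond order. For the methyl carbon the calculation also gives a charge of -0.57 e on C5.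

The remaining question is how high the saddle point stands. The convention is this: unless something else is named, an energy here is an electronic energy at B3LYP-D3/TZVP in the gas phase, and a barrier is counted from the separate reactants, each as the data set optimised it on its own. Bond orders and charges are ours, at B3LYP-D3(BJ)/def2-SVP on the geometries of the RGD1 data set; the energies are that set's own, at B3LYP-D3/TZVP; the set assigned the saddle point to this reaction with a trained classifier, and it reports no path followed from it at a DFT level. The calculation gives a 61.7 kcal/mol barrier in electronic energy at B3LYP-D3/TZVP in the gas phase (above the separate reactants, each as the data set optimised it on its own). Between the two sides it gives a reaction energy in electronic energy at B3LYP-D3/TZVP in the gas phase (between the molecules of the two sides, each as the data set optimised it on its own) that comes to -14.9 kcal/mol. For the back reaction it gives a reverse barrier in electronic energy at B3LYP-D3/TZVP in the gas phase (above the separate products, each as the data set optimised it on its own) that comes to 76.6 kcal/mol.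

The verdicts come item by item. On the new carbon-carbon bond: the blind forecast of 2.15 Å for C5-C7 at the transition state is 0.01 Å longer than the calculated value and counts as a hit. On the bond from oxygen to hydrogen: the forecast of 1.25 Å for O2-H2 is 0.07 Å longer than the calculated value and counts as a hit. On the position of the saddle point: the blind forecast that the transition state would be central holds: the saddle point is central. On the energy: the blind forecast of 52.0 kcal/mol for the barrier in electronic energy at B3LYP-D3/TZVP in the gas phase (above the separate reactants, each as the data set optimised it on its own) lies 9.7 kcal/mol under the calculated value.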